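`N#Cc1ccc(/[N:5]=[CH:4]/[O:8][c:9]2ccccc2)cc1`

Put the four drawings side by side and, before you think about any energy, look at what sits on the reacting atoms. Every reactant has the same chain. An aryl ring stands on N5, N5 is double-bonded to C4, C4 carries one hydrogen and is joined to O8, and O8 is joined to C9, a carbon of an unsubstituted phenyl ring. Here is one member written out with its labels: `N#Cc1ccc(/[N:5]=[CH:4]/[O:8][c:9]2ccccc2)cc1>>N#Cc1ccc([N:5]([CH:4]=[O:8])[c:9]2ccccc2)cc1`.

Which bonds have to change? C9-N5 forms and C9-O8 breaks, so the phenyl ring passes from O8 to N5. In the same step O8-C4 rises to a double bond and C4-N5 drops to a single bond. C4 keeps its hydrogen, and nothing leaves the molecule, so reactant and product are isomers. In the product N5 carries two aryl rings and a formyl group, as you can see in `N#Cc1ccc(N(C=O)c2ccccc2)cc1` or in `O=CN(c1ccccc1)c1cccc([N+](=O)[O-])c1`.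

So what differs from member to member? Only the group on the ring attached to N5. The phenyl ring that moves is the same in all four, and the chain from N5 to O8 is the same as well. The 4-cyanophenyl member, `N#Cc1ccc(/[N:5]=[CH:4]/[O:8][c:9]2ccccc2)cc1`, has its cyano group para to the ring carbon bound to N5. The 3-chlorophenyl member, `Clc1cccc(/N=C/Oc2ccccc2)c1`, the 3-methoxyphenyl member, `COc1cccc(/N=C/Oc2ccccc2)c1`, and the 3-nitrophenyl member, `O=[N+]([O-])c1cccc(/N=C/Oc2ccccc2)c1`, all have their group meta to that carbon. You can therefore sort them by place, one para and three meta. In all four the varied group stands on a ring and touches no reacting atom directly. Keep that sorting in mind, and try a forecast of your own before you go on.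

What could you say about the barriers from the drawings alone? Here is what a forecaster expected. The forecaster reasoned that nothing varied on the side of the moving ring. The forecaster argued that the barrier would depend on how much electron density the lone pair on N5 had available to push onto C9. A donor on the ring at N5 should lower the barrier, and an acceptor should raise it. That effect should be stronger where an acceptor could act through the ring as well as by induction. The forecaster judged that a meta methoxy group would be only a weak inductive acceptor. The forecaster expected that the 3-methoxyphenyl member would have the lowest barrier. The 3-chlorophenyl member should come next, with a moderate inductive pull and no direct reach to the nitrogen. The para cyano group should withdraw density both by induction and straight through the ring onto N5, and that should raise the barrier noticeably beyond the chlorine case. The meta nitro group should act by induction alone, but it was expected to be the strongest inductive acceptor of the set. The forecaster expected that the 3-nitrophenyl member would have the highest barrier, slightly above the 4-cyanophenyl one.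

Now to the calculation, and first to its convention: barriers are counted from the reactant at its lowest located minimum; unless something else is named they are given in electronic energy, in the gas phase, at ωB97M-V/def2-TZVP//B3LYP-D3(BJ)/def2-SVP.

How high are the four barriers, then? The blind forecast that the barriers would rise in the order the 3-methoxyphenyl member, the 3-chlorophenyl member, the 4-cyanophenyl member and the 3-nitrophenyl member holds as far as the calculation tells them apart: in rising order of the barrier in electronic energy above the reactant at its lowest located minimum at ωB97M-V/def2-TZVP//B3LYP-D3(BJ)/def2-SVP in the gas phase: the 3-methoxyphenyl member, 44.4 kcal/mol, and the 3-chlorophenyl member, 45.4 kcal/mol, about the same; the 3-nitrophenyl member, 46.9 kcal/mol, and the 4-cyanophenyl member, 46.9 kcal/mol, about the same.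

How wide is the series as a whole? The spread comes out as a range of 2.5 kcal/mol between the lowest and the highest value of the barrier in electronic energy above the reactant at its lowest located minimum at ωB97M-V/def2-TZVP//B3LYP-D3(BJ)/def2-SVP in the gas phase in the series. Beside it stands the figure from the functional that supplied the geometries, a range of 1.0 kcal/mol between the lowest and the highest value of the barrier in electronic energy above the reactant at its lowest located minimum at B3LYP-D3(BJ)/def2-SVP in the gas phase in the series.

Let us go to the transition state, where the moving ring is bound to neither partner in the way it is at the two ends of the reaction. How long are the two bonds at C9 there? Take the members in the order of the drawings, with the para case at the head. The calculation has lengths of 1.93 Å for C9-N5 and 1.82 Å for C9-O8 at the transition state of the 4-cyanophenyl member. Beside that stand lengths of 1.92 Å for C9-N5 and 1.81 Å for C9-O8 at the transition state of the 3-chlorophenyl member. The optimised structures of the remaining two have lengths of 1.90 Å for C9-N5 and 1.78 Å for C9-O8 at the transition state of the 3-methoxyphenyl member, and then lengths of 1.93 Å for C9-N5 and 1.82 Å for C9-O8 at the transition state of the 3-nitrophenyl member.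

For what comes next you need one more convention: the charges are IAO charges and the bond orders are of Wiberg's kind, in the IAO basis, at B3LYP-D3(BJ)/def2-SVP.

Where on the path do these saddle points lie? The transition state is central in all four members. Look at the two breaking and forming bonds member by member. C9-O8 and C9-N5 are about equally far along at the transition state of the 4-cyanophenyl member, and at the transition state of the 3-chlorophenyl member, C9-O8 and C9-N5 are about equally far along. At the transition state of the 3-methoxyphenyl member, C9-O8 and C9-N5 are about equally far along, and C9-O8 and C9-N5 are about equally far along at the transition state of the 3-nitrophenyl member.

And the charges on the three atoms around the moving carbon? For the para member you meet C9 with a charge of 0.22 e at the transition state of the 4-cyanophenyl member, O8 with a charge of -0.37 e and N5 with a charge of -0.24 e. The chlorine member brings C9 with a charge of 0.22 e at the transition state of the 3-chlorophenyl member, O8 with a charge of -0.38 e and N5 with a charge of -0.24 e. With the methoxy group you have C9 with a charge of 0.23 e at the transition state of the 3-methoxyphenyl member, O8 with a charge of -0.38 e and N5 with a charge of -0.23 e. With the nitro group you have C9 with a charge of 0.22 e at the transition state of the 3-nitrophenyl member, O8 with a charge of -0.37 e and N5 with a charge of -0.24 e.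

One quantity remains to be looked at, and it belongs to the two ends of the reaction. Now the reaction energies. In rising order of the reaction energy in electronic energy between the separate, relaxed molecules of the two sides at ωB97M-V/def2-TZVP//B3LYP-D3(BJ)/def2-SVP in the gas phase: the 3-methoxyphenyl member, -17.8 kcal/mol, and the 3-chlorophenyl member, -17.5 kcal/mol, about the same; the 3-nitrophenyl member, -16.2 kcal/mol, and the 4-cyanophenyl member, -16.0 kcal/mol, about the same.

Does the reaction energy go along with the barrier here?

Among the four members, in every pair that differs in both, the lower barrier in electronic energy above the reactant at its lowest located minimum at ωB97M-V/def2-TZVP//B3LYP-D3(BJ)/def2-SVP in the gas phase goes with the lower reaction energy between the separate, relaxed molecules of the two sides.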